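`c12c(ccc(c1)Cn1c(C(O)=O)c(Cl)nc1CCCC)[o:5][c:2]([c:4]2[C:9]([F:1])(F)F)-[c:7]1[cH:3]ccc[c:10]1-[c:6]1n[nH]n[n:11]1`
`[c:14]1(-[c:16]2[c:12](CC)nc(c(CC)[n:17]2)NC(CC)CC)[c:18](cc(OC)c[cH:13]1)C([F:15])(F)F`

The moving part in each of these two molecules is a single bond between two aromatic rings: C7-C2 in case A, `c12c(ccc(c1)Cn1c(C(O)=O)c(Cl)nc1CCCC)[o:5][c:2]([c:4]2[C:9]([F:1])(F)F)-[c:7]1[cH:3]ccc[c:10]1-[c:6]1n[nH]n[n:11]1`, and C14-C16 in case B, `[c:14]1(-[c:16]2[c:12](CC)nc(c(CC)[n:17]2)NC(CC)CC)[c:18](cc(OC)c[cH:13]1)C([F:15])(F)F`. The step, each time, is a rotation around the bond linking two aromatic rings, through the flat form. Each bond joins a benzene ring to a heteroaromatic ring, which is the furan ring of a benzofuran in case A and a pyrazine ring in case B. The source of energies and geometries is a neural network potential named OrbMol v2. Both molecules place a trifluoromethyl group and a hydrogen beside the bond, but the group stands on the furan ring in case A and on the benzene ring in case B. The molecules differ in more than the groups next to the axis. Case A also holds a tetrazole ring on its benzene ring and, through a methylene carbon on the benzofuran, an imidazole ring bearing a butyl chain, a chlorine atom and a carboxylic acid; case B holds a methoxy group on its benzene ring and two ethyl groups and an amino group on its pyrazine ring.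

Case A is taken first. Next to the axis of case A, C4 bears a trifluoromethyl group, O5 is bare, C10 bears an aryl ring and C3 bears a hydrogen. In the flat form of case A C10 lines up with O5, and C3 with C4. How far do the rings turn? The angle between the two ring planes of case A moves from about 65° through 0° at the top of the barrier to about 55°. At the top of the barrier the torsion angle C10-C7-C2-C4 of case A comes to 180°. Two contacts mark the top, one on each edge of the passing rings. Where C10 of case A passes O5, C6···O5 closes to 2.58 Å at the top of the barrier. On the edge where C3 of case A faces C4, the closest contact at the top of the barrier is H3···F1 at 2.25 Å. C10-C6 of case A turns as well on the way, and C4-C9 of case A turns as well on the way. The dihedral angle C2-C4-C9-F1 of case A is -61° at the top of the barrier. Barriers count from the starting form, as gas-phase electronic energy. The passage costs a 7.0 kcal/mol barrier for case A. One starting conformer of each molecule was followed. End minus start of case A comes to 0.4 kcal/mol, and the two count as level. The potential approximates ωB97M-V with def2-TZVPD.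

Case B is taken next, with the pyrazine ring in the place of the furan ring. Of the four atoms beside the axis of case B, C13 bears a hydrogen, C18 bears a trifluoromethyl group, N17 is bare and C12 bears a methylene carbon. Going through the plane brings C18 of case B past N17 and C13 past C12. The turn runs through the same sequence of points. In the starting form the twist about C14-C16 of case B is about 90°, at the top of the barrier 1°, in the final form about 70°. Where C18 of case B passes N17, the nearest approach is F15···N17 at 2.62 Å. The corresponding passage requires a barrier of 12.6 kcal/mol for case B. One transition state was computed for each molecule, and more may exist. The end of case B lies 1.0 kcal/mol above the start. Set side by side, the two passages give one comparison. The barrier of case B is 5.6 kcal/mol higher than that of case A.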